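`COc1ccccc1C[S@@H+:1][Si-:6](C)C>>COc1ccccc1C[S:1][SiH:6](C)C`

`COCC[S@H+:1][Si-:6](C)C>>COCC[S:1][SiH:6](C)C`

Read from left to right, both reactions drawn here are of one class: each is a shift of a hydrogen from sulfur to silicon in the Lewis adduct of a silylene with a single thiol molecule, the second half of the insertion into the S-H bond, computed in the gas phase.

In both reactions the same three atoms react: the sulfur S1, the silicon Si6 and the hydrogen H1. In each reactant, Si6 carries two methyl groups and is bonded to S1, and S1 carries H1 and a methylene carbon. As drawn, each reactant has a formal positive charge on S1 and a formal negative charge on Si6, and the molecule as a whole is neutral. The Si6-H1 bond forms and the S1-H1 bond breaks, so H1 passes from sulfur to silicon. The one group that is changed stands on the methylene carbon. In the 2-methoxyphenyl member it is a benzene ring, attached through one ring carbon, with a methoxy group on the neighbouring ring carbon. In the methoxymethyl member it is an open chain: a second methylene carbon bearing a methoxy group. The methylene carbon that bears this group is bonded to S1, the atom that loses its bond to H1; the group itself is attached to neither S1 nor Si6. Each product has no formal charges: S1 is bonded to the methylene carbon and to Si6, and Si6 carries the two methyl groups and the former H1.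

A barrier means, for both members, the height above the reactant at its lowest located minimum; a gap is called only where it is larger than 1.0 kcal/mol; the barriers are given in electronic energy, all of them at B3LYP-D3(BJ)/def2-SVP; one set of geometries, from the gas phase, serves both media. The 2-methoxyphenyl member's barrier stands at 11.0 kcal/mol and the methoxymethyl member's at 12.4 kcal/mol in the gas phase: the two lie 1.4 kcal/mol apart, and the 2-methoxyphenyl member has the lower barrier. In a conductor-like polarizable continuum model of toluene the calculation gives 12.5 kcal/mol for the 2-methoxyphenyl member and 13.9 kcal/mol for the methoxymethyl member: the two lie 1.4 kcal/mol apart, and the 2-methoxyphenyl member has the lower barrier. Between the gas phase and the conductor-like model of toluene the two barriers move by +1.5 kcal/mol (the 2-methoxyphenyl member) and +1.5 kcal/mol (the methoxymethyl member); the gap, the methoxymethyl member's barrier less the 2-methoxyphenyl member's, stays at +1.4 kcal/mol: unchanged to the tenth. With 123 pairs of 117 reactions of this class counted, a single barrier moves by a median of 2.1 kcal/mol, the gap of a pair by a median of 0.2 kcal/mol, signs left aside; eight of ten gaps stay within 0.4 kcal/mol; of the 50 pairs with a called gap in the gas phase the order is the same in the conductor-like model of toluene for 43, the other way round for none and too close to call for 7; this pair is among those counted. As for a further pair of this class, the gap in the gas phase stands for the gap in the conductor-like model of toluene, give or take 0.4 kcal/mol in eight cases of ten; a single barrier is another matter: its median move, 2.1 kcal/mol, is at least twice the gap's, 0.2 kcal/mol; how true the continuum model is lies outside these numbers. With 0.0 kcal/mol, the move of this pair's gap lies within the allowance of 0.4 kcal/mol; the pair's order holds: the 2-methoxyphenyl member has the lower barrier in the gas phase and in the conductor-like model of toluene.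

How often such an estimate holds was counted on some computed cases of the class; for further cases it may hold less often.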